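I start with what the forecaster could see. It had the two drawn molecules, the product, and the bonds that change. It had no energy, no length, no charge from any calculation. I put myself in the same seat and read the structures.

Partner A is `Cl[c:6]1[cH:3][cH:2][cH:9]o1`, which bears C2, C3, C6 and C9, and partner B is `C[N:4]=[O:7]`, which bears N4 and O7. The labelled reaction is `Cl[c:6]1o[cH:9][cH:2][cH:3]1.C[N:4]=[O:7]>>C[N:4]1[C@@H:9]2O[C@@:6](Cl)([CH:3]=[CH:2]2)[O:7]1`. Partner A is a five-membered ring with one oxygen atom in it. C6 and C9 are the two ring carbons next to that oxygen. C6 carries the chlorine. C9 carries a hydrogen. Partner B is a methyl group on a nitrogen-oxygen double bond. In the product C9-N4 forms. C6-O7 forms as well. C2-C3 rises to a double bond. N4-O7 drops to a single bond. The reacting atoms make a ring of six at the transition state, and the path is the endo one.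

Now the forecaster's reasoning, kept short. The forecaster pictured donation from the ring's pi system into the empty orbital of the nitrogen-oxygen double bond. The forecaster thought of nitrogen as the electrophilic end of that group. It reasoned that the lone pairs of the chlorine on C6 would enrich the opposite terminus, C9. The forecaster concluded that C9 would reach N4 sooner than C6 reaches O7, so the carbon-nitrogen distance should be the shorter of the two at the saddle point. The forecaster argued that oxygen is the weaker electrophile and that C6 would have to become a carbon with four single bonds, two of them to oxygen and one to chlorine. On the barrier, the forecaster reasoned that the ring would be a reluctant diene, since its cyclic delocalisation would have to be given up. It thought that the reactive nitrogen-oxygen double bond and the chlorine's donation would offset part of that cost. The forecaster expected the saddle point to lie about midway between the two ends of the path.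

That is the forecast. I go to the calculation, one item at a time.

Geometry comes before energy. I ask how close C9 and N4 are at the saddle point. The optimised structure has a C9-N4 distance of 1.66 Å at the transition state. On that distance: the forecast of 2.02 Å for C9-N4 was 0.36 Å too long. For scale, I note a C9-N4 distance of 1.50 Å at the product end of the path.

Next, the other new bond. The same structure shows a C6-O7 distance of 2.08 Å at the transition state. The forecast of 2.28 Å for C6-O7 was 0.20 Å too long. The path closes this contact to a C6-O7 distance of 1.44 Å at the product end of the path.

Lengths say where the atoms stand. I also want to know how much bonding is there. A word on definitions: the bond orders are of Wiberg's kind, in the IAO basis and the charges are IAO charges, at B3LYP-D3(BJ)/def2-SVP. By that count, C9-N4 stands at 76% of its change in bond order at the transition state. For the carbon-oxygen contact, C6-O7 stands at 35% of its change in bond order. I take the mean of the pair: on average the two forming bonds stand at 55% of their change in bond order. As to where the saddle point lies on the path, the blind forecast that the transition state would be central holds: this is a central transition state.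

I check the direction of electron flow. In the calculation, partner A has given up 0.28 e of charge at the transition state. The orbital gaps can be set side by side: the gap from the HOMO of partner B to the LUMO of partner A at B3LYP-D3(BJ)/def2-SVP, 6.1 eV, is larger than the gap from the HOMO of partner A to the LUMO of partner B at B3LYP-D3(BJ)/def2-SVP, 4.0 eV.

Now the energy. The convention comes before any value: what follows is electronic energy at ωB97M-V/def2-TZVP on geometries from B3LYP-D3(BJ)/def2-SVP in the gas phase wherever nothing else is named, with each barrier counted from the separated molecules.

I ask what each partner pays to reach its shape at the saddle point. Here the electronic distortion energy of partner A at B3LYP-D3(BJ)/def2-SVP in the gas phase, 29.3 kcal/mol, is larger than that of partner B, 8.0 kcal/mol. The full bookkeeping follows: the 29.3 kcal/mol of electronic energy to distort partner A, the 8.0 kcal/mol of electronic energy to distort partner B and the electronic interaction energy of -24.3 kcal/mol between them add up to the barrier of 13.0 kcal/mol in electronic energy above the separated molecules at B3LYP-D3(BJ)/def2-SVP in the gas phase.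

Then the energy of the whole reaction. The computed result is a reaction energy in electronic energy between the separate, relaxed molecules of the two sides at ωB97M-V/def2-TZVP//B3LYP-D3(BJ)/def2-SVP in the gas phase that comes to -8.8 kcal/mol.

Last, the height of the climb. The calculation finds a barrier in electronic energy above the separated molecules at ωB97M-V/def2-TZVP//B3LYP-D3(BJ)/def2-SVP in the gas phase that comes to 18.4 kcal/mol. Against that value, the blind forecast of 16.0 kcal/mol for the barrier in electronic energy above the separated molecules at ωB97M-V/def2-TZVP//B3LYP-D3(BJ)/def2-SVP in the gas phase was 2.4 kcal/mol too low.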